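`C/[N+:4]([O-:1])=[CH:7]/C1CC1.C1CC1[C:6]#[CH:2]`

Let us start with what stands on the board. In the first molecule N4 carries a methyl group and the formally negative O1, and N4 is double-bonded to C7, which bears a cyclopropyl ring and one hydrogen. In the second molecule a triple bond joins C2 and C6: C6 bears a cyclopropyl ring and C2 bears a hydrogen. We write the reaction out as `C/[N+:4]([O-:1])=[CH:7]/C1CC1.C1CC1[C:6]#[CH:2]>>C[N:4]1[O:1][C:6](C2CC2)=[CH:2][C@@H:7]1C1CC1`. Reading across, C7-C2 forms, O1-C6 forms, C7-N4 drops to a single bond, C2-C6 drops to a double bond, and a five-membered ring closes through O1, N4, C7, C2 and C6.

As drawn, from left to right, this step is a 1,3-dipolar cycloaddition of a nitrone to an alkyne.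

How high should the climb be? The forecaster reasoned that this alkyne lacked any electron-withdrawing group to narrow the frontier orbital gap. It expected a barrier above that of activated partners. It expected a barrier below that of alkenes, since the new carbon-oxygen bond to an alkyne carbon should form readily. And where should the step end? The forecaster reasoned that turning the alkyne pi bond and the carbon-nitrogen pi bond into two sigma bonds would be exothermic. It expected the weak nitrogen-oxygen single bond of the product to temper the gain. It thought an alkyne should release energy beyond an alkene, since the alkyne pi bond would be weaker relative to the sigma bonds gained.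

Now we want values on the board. Energies are given in electronic energy at ωB97M-V/def2-TZVP//B3LYP-D3(BJ)/def2-SVP in the gas phase and a barrier is counted from the separated molecules, unless something else is named. For the saddle point the calculation gives a barrier that comes to 13.6 kcal/mol in electronic energy above the separated molecules at ωB97M-V/def2-TZVP//B3LYP-D3(BJ)/def2-SVP in the gas phase. Concerning this height, the blind forecast of 17.0 kcal/mol for the barrier in electronic energy above the separated molecules at ωB97M-V/def2-TZVP//B3LYP-D3(BJ)/def2-SVP in the gas phase lies 3.4 kcal/mol over the calculated value.

Let us walk from one kind of energy to the next. Our next entry is a barrier that comes to 14.5 kcal/mol in electronic energy with zero-point energy above the separated molecules at ωB97M-V/def2-TZVP//B3LYP-D3(BJ)/def2-SVP in the gas phase. Beside it we write a barrier that comes to 14.0 kcal/mol in enthalpy above the separated molecules at ωB97M-V/def2-TZVP//B3LYP-D3(BJ)/def2-SVP in the gas phase. Free energy comes next, and we note a barrier that comes to 27.0 kcal/mol in free energy (harmonic, 1 atm) above the separated molecules at ωB97M-V/def2-TZVP//B3LYP-D3(BJ)/def2-SVP in the gas phase. The barrier, counted from the separated molecules, rises by 13.4 kcal/mol when free energy (harmonic, 1 atm) takes the place of electronic energy at B3LYP-D3(BJ)/def2-SVP in the gas phase.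

The treatment of low modes after Grimme gives each vibration an entropy between that of a harmonic oscillator and that of a free rotor, closer to the rotor the softer the vibration, while zero-point energy and enthalpy stay harmonic. With that treatment we write a barrier that comes to 27.7 kcal/mol in free energy (low modes after Grimme, 1 atm) above the separated molecules at ωB97M-V/def2-TZVP//B3LYP-D3(BJ)/def2-SVP in the gas phase.

Now we change the standard state. The harmonic treatment then carries a barrier that comes to 25.1 kcal/mol in free energy (harmonic, 1 M) above the separated molecules at ωB97M-V/def2-TZVP//B3LYP-D3(BJ)/def2-SVP in the gas phase. The treatment after Grimme carries a barrier that comes to 25.8 kcal/mol in free energy (low modes after Grimme, 1 M) above the separated molecules at ωB97M-V/def2-TZVP//B3LYP-D3(BJ)/def2-SVP in the gas phase.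

That leaves the far side of the saddle point. We find a reaction energy that comes to -38.7 kcal/mol in electronic energy between the minima at the two ends of the path at B3LYP-D3(BJ)/def2-SVP in the gas phase. We also have a reaction energy that comes to -42.6 kcal/mol in electronic energy between the minima at the two ends of the path at ωB97M-V/def2-TZVP//B3LYP-D3(BJ)/def2-SVP in the gas phase. We close with a reaction energy that comes to -50.3 kcal/mol in electronic energy between the separate, relaxed molecules of the two sides at ωB97M-V/def2-TZVP//B3LYP-D3(BJ)/def2-SVP in the gas phase. The blind forecast of -45.0 kcal/mol for the reaction energy in electronic energy between the separate, relaxed molecules of the two sides at ωB97M-V/def2-TZVP//B3LYP-D3(BJ)/def2-SVP in the gas phase lies 5.3 kcal/mol over the calculated value.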